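How far along its path does the saddle point lie in `Fc1ccccc1[C:4]([CH:7]=[C:5]=[O:10])=[O:2].[CH2:3]=[O:8]>>Fc1ccccc1[C:4]1=[CH:7][C:5](=[O:10])[O:8][CH2:3][O:2]1`, and where does that stand among steps of its own kind?

Let us go slowly and start with the bonds that have to be made, O2-C3 and C5-O8, each a new single bond between an oxygen and a carbon.

As drawn, from left to right, this step is a [4+2] cycloaddition of an alpha-oxoketene with a carbonyl compound to a 1,3-dioxin-4-one.

Now read the two partners atom by atom. In the ketene partner, C5 is the ketene carbon: it carries the oxygen O10 and is double-bonded to C7. C7 bears one hydrogen and is joined by a single bond to C4. C4 is a ketone carbon, double-bonded to O2, and its remaining bond goes to a phenyl ring. That ring has a fluorine atom on the ring carbon next to the one bonded to C4. The reacting stretch of this partner is therefore the chain O2, C4, C7, C5, with an oxygen at one end and the ketene carbon at the other.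

The second partner is formaldehyde. C3 carries two hydrogens and is double-bonded to O8, and neither atom has any other group on it.

Now join them. O2 bonds to C3, and C5 bonds to O8, so the two atoms of formaldehyde bridge the ends of the chain and a six-membered ring closes through O2, C4, C7, C5, O8 and C3.

Closing this ring moves the double bonds around. C3-O8 drops to a single bond, O2-C4 drops to a single bond, and C7-C5 drops to a single bond, while C4-C7 rises to a double bond. Every pair of atoms bonded in the two partners stays bonded in the product, so nothing comes apart in this step.

Look at what each ring atom bears in the product. C3 is a methylene carbon between the two ring oxygens O2 and O8. C5 is the carbonyl carbon of a cyclic ester, with O10 outside the ring. C7 keeps its one hydrogen. C4 carries the fluorinated phenyl ring and is the direct neighbour of O2, one of the atoms of a new bond.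

These are the structures at the two ends of the path, which was followed from the saddle point down to both.

Energies are electronic, at B3LYP-D3(BJ)/def2-SVP in the gas phase, counted from the complex of the two partners; how far a bond has come means the share made of its change in Wiberg bond order between the path's two ends. The step has a barrier of 5.5 kcal/mol and a reaction energy of -29.4 kcal/mol. The saddle point in numbers: O2-C3 2.16 Å (bond order 0.18) and C5-O8 2.14 Å (bond order 0.18). On the mean the two forming bonds have come 17% of their way at the saddle point; the 179 steps of its class computed alike show a median of 23%, eight of ten between 17% and 31%: this step lies at the lower edge of that span, within a point of its end. Up to a reaction energy of -23.6 kcal/mol, their median, these steps make up the more downhill half, with saddle points at a median of 21%; the other half at 26%: in this class the bonds have come less far at the saddle points of the more downhill steps; this step is of the more downhill half. Three classes, computed alike and ordered by their median reaction energies, each with that median and, behind it, the median of how far the bonds have come at its saddle points: 72 steps of the kind a 1,3-dipolar cycloaddition of a nitrile oxide to a thiocarbonyl group: -35.0 kcal/mol, 23%; this step's own class, 179 steps: -23.6 kcal/mol, 23%; 494 steps of the kind a retro-hetero-Diels-Alder loss of carbon dioxide from a 3,6-dihydro-2-pyranone to a diene: -0.4 kcal/mol, 53%. Eight of ten or more of the steps of this step's class keep within 8 points of its median; allow for as much on a next step of the class; less far the more downhill that next step is. At the more reliable ωB97M-V/def2-TZVP the median reaction energy for the 1,3-dipolar cycloaddition of a nitrile oxide to a thiocarbonyl group would be about -45 kcal/mol in place of -35.0 kcal/mol.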